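The bonds to be made and broken can be read off the step as drawn, `c1c[cH:8][n:7][n:9][cH:2]1.CC(C)(C1CC1)[C:5]#[CH:3]>>CC(C)(C1CC1)[c:5]1[cH:8]cc[cH:2][cH:3]1.[N:9]#[N:7]`. C2-C3 and C8-C5 form; C2-N9 and N7-C8 break. The reactant `c1c[cH:8][n:7][n:9][cH:2]1` is a six-membered ring holding N7 and N9 side by side, with C8 bonded to N7 and C2 bonded to N9. On the other side of the ring, two further carbons link C2 and C8. The partner `CC(C)(C1CC1)[C:5]#[CH:3]` is a terminal alkyne: C3 carries the hydrogen, and C5 carries a quaternary carbon with two methyl groups and a cyclopropyl ring. Each new bond joins a ring carbon of `c1c[cH:8][n:7][n:9][cH:2]1` to an alkyne carbon: C2 to C3 and C8 to C5. In `CC(C)([c:5]1[cH:8]cc[cH:2][cH:3]1)C1CC1` the six-membered ring holds six carbons, with C3 and C5 in the places of N9 and N7, and the quaternary carbon stands on C5. C2, C3 and C8 each carry one hydrogen on both sides of the step. The atoms of C3-C5 and of N9-N7 stay joined throughout the drawing, and N9 and N7 leave as `N#N`.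

As drawn, from left to right, this step is a Diels-Alder reaction of a triazine or pyridazine with an alkyne in which dinitrogen leaves in the same kinetic step. From the saddle point the path followed at this level leads down to the aromatic ring and dinitrogen and passes the bicyclic adduct's geometry without stopping at a minimum.

Two matters stay open here: where the transition state lies, and in what order the bonds change. Unless something else is named, an energy here is an electronic energy at B3LYP-D3(BJ)/def2-SVP in the gas phase and a barrier is counted from the complex of the two partners. By bond order is meant the Wiberg bond order in the IAO basis.

The pairs to watch are C2 and C3 on one side of the ring and C8 and C5 on the other. Once 2% of the stretch of the path in which the bonds change lies behind, the electronic energy at B3LYP-D3(BJ)/def2-SVP in the gas phase has come to 25.6 kcal/mol above the complex of the two partners; C2-C3 measures 2.41 Å (bond order 0.11), C8-C5 measures 2.56 Å (0.08), C2-N9 measures 1.35 Å (1.41), N7-C8 measures 1.35 Å (1.41).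

Where does the transition state lie? The transition state lies at 17% of the stretch of the path in which the bonds change. The saddle point carries a barrier of 34.8 kcal/mol in electronic energy above the complex of the two partners at B3LYP-D3(BJ)/def2-SVP in the gas phase. Beside that climb stands a barrier of 35.6 kcal/mol in electronic energy above the complex of the two partners at ωB97M-V/def2-TZVP//B3LYP-D3(BJ)/def2-SVP in the gas phase.

How far have the bond changes come at the saddle point? Judged by how far the bond changes have come at the transition state, 22% on average (under 40% early, over 60% late), the transition state is early; the per cent of the stretch says where it lies on the way, which is another measure. And how do C2-N9 and N7-C8 compare there? C2-N9 and N7-C8 are about equally far along at the transition state.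

Do the bonds that form change together with the bonds that break, or one after the other? Along the path C2-C3 changes before C2-N9, and along the path C8-C5 changes before N7-C8. Along the path C2-N9 and N7-C8 change together. The path runs in two stages through a single transition state, with no minimum between them.

Now C2-N9 and N7-C8 are the bonds to look at, beside the new bonds C2-C3 and C8-C5. Once 74% of the stretch of the path in which the bonds change lies behind, the electronic energy at B3LYP-D3(BJ)/def2-SVP in the gas phase has come to 16.0 kcal/mol below the complex of the two partners; C2-C3 measures 1.46 Å (bond order 1.16), C8-C5 measures 1.47 Å (1.13), C2-N9 measures 1.87 Å (0.48), N7-C8 measures 1.84 Å (0.50). The point at 74% of that stretch is not the path's end: its energy stands 76.1 kcal/mol above the minimum at the product end of the path. The calculation arrives at a reaction energy that comes to -92.1 kcal/mol in electronic energy between the minima at the two ends of the path at B3LYP-D3(BJ)/def2-SVP in the gas phase.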